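Let us look at what stands on the board before we think about energies. In `CC(C)/[C:1](C)=[S+:3]/[O-:6]` the carbon C1 carries a methyl group and an isopropyl group, and C1 is double-bonded to S3. The sulfur S3 bears a formal positive charge, and the oxygen O6 attached to it bears a formal negative charge. That gives us three atoms in a row, C1, S3 and O6, with a carbon at one end and an oxygen at the other. In `C[C:2]#[C:8]Br` we have a carbon-carbon triple bond with two different ends: C2 carries a methyl group and C8 carries a bromine atom.

The two ends of the one molecule can meet the two ends of the other in two ways, and we name each path by the partner of the bromo-bearing carbon. On the bromo-bearing carbon at carbon path, C1-C8 forms and O6-C2 forms, and the product is `C[C:2]1=[C:8](Br)[C@:1](C)(C(C)C)[S:3][O:6]1`. On the bromo-bearing carbon at oxygen path, C1-C2 forms and O6-C8 forms, and the product is `C[C:2]1=[C:8](Br)[O:6][S:3][C@:1]1(C)C(C)C`. Each product has a five-membered ring built from C1, S3, O6, C2 and C8. In each of them C1-S3 drops to a single bond and the triple bond between C2 and C8 drops to a double bond.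

Which pairing should come with the lower barrier? The forecaster reasoned that O6 would be the nucleophilic end of its molecule. It reasoned that the bromine would make C8 the electrophilic alkyne carbon, and that O6 should therefore pair with C8. The forecaster judged that bromine next to C1 and its two alkyl groups would raise the energy of the transition state. It expected a methyl group on that side and bromine beside the small oxygen to be the arrangement of lower energy. The forecaster expected that the bromo-bearing carbon at oxygen path would have the lower barrier, and it guessed how wide the gap would be.

Barriers are counted from the separated molecules; unless something else is named they are given in electronic energy, in the gas phase, at ωB97M-V/def2-TZVP//B3LYP-D3(BJ)/def2-SVP. The blind forecast that the bromo-bearing carbon at oxygen path would have the lower barrier does not hold: the barrier in electronic energy above the separated molecules at ωB97M-V/def2-TZVP//B3LYP-D3(BJ)/def2-SVP in the gas phase on the bromo-bearing carbon at carbon path, 23.0 kcal/mol, is lower than that on the bromo-bearing carbon at oxygen path, 27.3 kcal/mol. On the size of the gap, the blind forecast of 3.0 kcal/mol for the gap by which the bromo-bearing carbon at oxygen path would lie below the other, both barriers taken in electronic energy above the separated molecules at ωB97M-V/def2-TZVP//B3LYP-D3(BJ)/def2-SVP in the gas phase, came out 7.3 kcal/mol too large. Setting the two paths against each other, the barrier in electronic energy above the separated molecules at ωB97M-V/def2-TZVP//B3LYP-D3(BJ)/def2-SVP in the gas phase of the bromo-bearing carbon at oxygen path lies 4.3 kcal/mol above that of the bromo-bearing carbon at carbon path. The bromo-bearing carbon at carbon path is favoured over the bromo-bearing carbon at oxygen path, of the paths computed.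

Now we go back to the saddle points, where the reacting atoms form a ring of five atoms on each path. By bond order is meant the Wiberg bond order in the IAO basis, by charge the IAO charge, at B3LYP-D3(BJ)/def2-SVP. The optimised saddle point of our C1-C8 pairing has 2.32 Å for C1-C8 and 2.17 Å for O6-C2 at the transition state of the bromo-bearing carbon at carbon path. Across the fork, the calculation has 2.35 Å for C1-C2 and 2.10 Å for O6-C8 at the transition state of the bromo-bearing carbon at oxygen path. The transition state is early in both paths.

What about the charges at these two saddle points? Starting from the sulfur-bound carbon, the charge on C1 at the transition state of the bromo-bearing carbon at carbon path, -0.09 e, and that at the transition state of the bromo-bearing carbon at oxygen path, -0.10 e, are about the same. The two alkyne carbons of the C1-C8 pairing carry -0.26 e on C8 at the transition state of the bromo-bearing carbon at carbon path and 0.05 e on C2. In the C1-C2 pairing they carry -0.10 e on C2 at the transition state of the bromo-bearing carbon at oxygen path and -0.12 e on C8.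

Going on to the two ring products, the reaction energy in electronic energy between the separate, relaxed molecules of the two sides at ωB97M-V/def2-TZVP//B3LYP-D3(BJ)/def2-SVP in the gas phase on the bromo-bearing carbon at oxygen path, -51.3 kcal/mol, is higher than that on the bromo-bearing carbon at carbon path, -55.6 kcal/mol. Finally, we set the two transition states side by side again: the barrier in electronic energy above the separated molecules at B3LYP-D3(BJ)/def2-SVP in the gas phase on the bromo-bearing carbon at oxygen path, 17.6 kcal/mol, is higher than that on the bromo-bearing carbon at carbon path, 12.9 kcal/mol.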